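`C[C:9](C)([C:8]#[CH:3])[O:2][S@:1](=O)C1OCCO1`

A ring of five atoms, S1, O2, C9, C8 and C3, is where the bonds change in `C[C:9](C)([C:8]#[CH:3])[O:2][S@:1](=O)C1OCCO1>>C[C:9](C)=[C:8]=[CH:3][S:1](=O)(C1OCCO1)=[O:2]`. The step drawn here, read from left to right, is a [2,3] rearrangement of a propargyl sulfinate to an allenyl sulfone.

Read from the drawing, the reactant links C9 to S1 through O2. C9 carries two methyl groups and the alkyne, whose terminal carbon C3 bears one hydrogen. S1 carries, besides O2, a doubly bound oxygen and a carbon that stands between two ring oxygens. Two bonds are at stake. C3-S1 forms, joining the sulfur to the terminal alkyne carbon. C9-O2 breaks, and the oxygen stays on sulfur. On the product side, C8-C9 rises to a double bond, O2-S1 rises to a double bond, and C3-C8, drawn triple on the left, is drawn double on the right.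

Two questions stay open from the structures alone. Does the carbon-oxygen bond give way at the pace of the new carbon-sulfur bond, or does one of them run ahead? And as C9-O2 stretches, where does the charge go?

For scale, the calculation has C9-O2 at 1.45 Å at the reactant end of the path and C3-S1 at 1.80 Å at the product end of the path. The optimised saddle point, with a single imaginary frequency of 294i cm-1, has 2.41 Å for C3-S1 and 1.99 Å for C9-O2 at the transition state. Bond orders are Wiberg bond orders in the IAO basis and charges are IAO charges, at B3LYP-D3(BJ)/def2-SVP. How far has each bond come at that point? C3-S1 has made 34% of its change in bond order at the transition state, and C9-O2 has made 59% of its change in bond order. At the transition state, C3-S1 is less advanced than C9-O2. As for the sequence, along the path C9-O2 changes before C3-S1. Does an intermediate separate the two events? The path has a single stage.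

Elsewhere in the ring, the saddle point has a C3-C8 bond order of 2.44 at the transition state and a C8-C9 bond order of 1.32. Where does it lie between reactant and product? The two forming and breaking bonds have made 46% of their change in bond order on average, and the transition state is central.

The charge question comes down to the atoms around the breaking bond. O2 carries -0.57 e on O2 at the reactant end of the path and -0.75 e on O2 at the transition state. The sulfur has 1.14 e on S1 at the reactant end of the path and 1.35 e on S1 at the transition state. The computed values for the carbon are 0.23 e on C9 at the reactant end of the path and 0.20 e on C9 at the transition state.

What remains is the cost of the step and the place where it ends. The setting, unless another is named: free energy (low modes after Grimme, 1 M), ωB97M-V/def2-TZVP//B3LYP-D3(BJ)/def2-SVP, the gas phase, with a barrier measured from the minimum at the reactant end of the path. The climb to the saddle point comes out as a 29.3 kcal/mol barrier at ωB97M-V/def2-TZVP//B3LYP-D3(BJ)/def2-SVP in the gas phase, in free energy (low modes after Grimme, 1 M), above the minimum at the reactant end of the path. Beyond it, the path closes with a reaction energy of -12.9 kcal/mol at ωB97M-V/def2-TZVP//B3LYP-D3(BJ)/def2-SVP in the gas phase, in free energy (low modes after Grimme, 1 M), between the minima at the two ends of the path.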